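`CC[C:7](C)=[C:5]=O.C1C[CH:8]=[CH:2]1`

An ethyl group and a methyl group sit on C7 of the ketene, next to C5, which carries the oxygen atom; C2 and C8 of cyclobutene each bear one hydrogen atom and are equivalent by constitution. The reaction as drawn is `CC[C:7](C)=[C:5]=O.C1C[CH:8]=[CH:2]1>>CC[C@:7]1(C)[C:5](=O)[C@@H:2]2CC[C@H:8]12`. As drawn, from left to right, this step is a [2+2] cycloaddition of a ketene with an alkene to a cyclobutanone. The left side holds two separate molecules: the ketene, with a double bond between C7 and C5, and cyclobutene, whose only double bond is C2-C8. The right side holds one molecule, a cyclobutanone whose ring shares an edge with a second four-membered ring, the one that comes from cyclobutene. Two bonds form. C7-C8 joins the carbon that bears the ethyl and methyl groups to one alkene carbon, and C5-C2 joins the carbon that bears the oxygen atom to the other alkene carbon. C7-C5 drops to a single bond, and C2-C8 drops to a single bond as well. In the product, C7 is a quaternary carbon and C5 is a ketone carbon bonded to both C7 and C2. The drawing of the product gives a defined configuration at three stereocentres: C7, C2 and C8. The geometries, the harmonic frequencies and the energies all come from one level, B3LYP-D3(BJ)/def2-SVP in the gas phase; throughout this class two molecules become one; both reaction energies are differences between the separate, relaxed molecules of the two sides, product side less reactant side; each species counts as an ideal gas at 1 atm, 298.15 K. This step's reaction energy: -33.2 kcal/mol in electronic energy, -15.8 kcal/mol in free energy; the correction is +17.4 kcal/mol. Two molecules end as one, so free motion has turned into vibration: the entropy term alone comes to +14.4 kcal/mol; the rest of the correction, +3.0 kcal/mol, is zero-point energy and thermal enthalpy. Over all 22,021 computed steps in which two molecules become one, whatever their class, none larger than 28 non-hydrogen atoms, the corrections have their median at +18.1 kcal/mol; +16.1 kcal/mol to +19.7 kcal/mol holds four in five; so a step of no known class is estimated by its electronic reaction energy plus 18.1 kcal/mol, with 2.0 kcal/mol as the margin. That margin comes from the classes counted, most of them cycloadditions, and does not hold for every class: many steps that join two molecules add only about 15 kcal/mol. Narrowed to this class (85 counted steps) the median correction is +17.1 kcal/mol and four in five fall between +16.0 kcal/mol and +18.3 kcal/mol; this step lies inside that range. With the class known, add 17.1 kcal/mol to a further step's electronic reaction energy to get the one in free energy, with a margin of 1.2 kcal/mol (how far that range reaches from its median); such a margin covers the correction alone and says nothing of how accurate either reaction energy is. This step by the coarser rule: -15.1 kcal/mol, against -15.8 kcal/mol from the calculation, a gap of 0.7 kcal/mol, inside that rule's margin of 2.0 kcal/mol. Worked with the class's median, -33.2 kcal/mol plus 17.1 kcal/mol comes to -16.1 kcal/mol, 0.3 kcal/mol from the computed -15.8 kcal/mol, inside the class's margin of 1.2 kcal/mol; on this step the class's rule is the closer of the two.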